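The two partners of this cycloaddition are `C#[N+][NH-]` and `C=C(C)NC(C)=O`, and the product is `CC(=O)N[C@]1(C)C=NNC1`. With the reacting atoms labelled, the reaction is `[CH:2]#[N+:3][NH-:8].CC(=O)N[C:6](C)=[CH2:9]>>CC(=O)N[C@:6]1(C)[CH:2]=[N:3][NH:8][CH2:9]1`. As drawn, the three-atom partner runs from C2 through N3 to N8. C2 carries one hydrogen and is triply bonded to N3, which bears the formal positive charge. N8 carries one hydrogen and the formal negative charge. The alkene partner is unsymmetrical. C6 carries a methyl group and the nitrogen of an acetamide group, while C9 is an unsubstituted methylene end. In the product, C6 is a stereocentre with four different neighbours: the amide nitrogen, the methyl group, C2 and C9.

The bookkeeping of bonds can be read from the drawings. C2-C6 forms and N8-C9 forms, so a ring is closed, and the drawn product ring has five members. C2-N3 drops to a double bond, and C6-C9 drops to a single bond. The substituted carbon of the alkene thus joins the carbon terminus of the other partner, and the methylene end joins the nitrogen terminus.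

Several matters stay open once the drawings have been read. How high is the barrier? Where along the bond changes does the transition state lie? How do the two new bonds, one between two carbon atoms and one between nitrogen and carbon, stand relative to each other at the saddle point? Does the path pass through a further stage?

Two conventions are needed for what comes next. For the energies, the level is B3LYP-D3(BJ)/def2-SVP in the gas phase and the energies are given in electronic energy, unless something else is named; a barrier is counted from the complex of the two partners. For the bonding, the bond orders are of Wiberg's kind, in the IAO basis.

The place to look on the way up is the pair of contacts between the partners, at the substituted carbon C6 and at the methylene carbon C9. In the calculation, at 24% of the stretch of the path in which the bonds change the electronic energy at B3LYP-D3(BJ)/def2-SVP in the gas phase is 14.1 kcal/mol above the complex of the two partners, with C2-C6 at 2.41 Å (bond order 0.16), N8-C9 at 2.47 Å (0.16).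

The next matter is the location of the saddle point itself, where the reacting atoms form a ring of five atoms. On the computed path, the transition state lies at 35% of the stretch of the path in which the bonds change, and judged by how far the bond changes have come, the transition state is early. As for the two new bonds there, C2-C6 and N8-C9 are about equally far along at the transition state. The climb to this point is a barrier in electronic energy above the complex of the two partners at B3LYP-D3(BJ)/def2-SVP in the gas phase that comes to 15.3 kcal/mol. A single-point energy on the same geometry yields a barrier in electronic energy above the complex of the two partners at ωB97M-V/def2-TZVP//B3LYP-D3(BJ)/def2-SVP in the gas phase that comes to 16.3 kcal/mol.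

Beyond the saddle point the question of a further stage can be taken up, and here the path has a single stage. The midpoints of the two bond formations are also located: C2-C6 is half changed at 50% of the stretch of the path in which the bonds change, and N8-C9 is half changed at 53% of that stretch.

What remains is the product side of the path, where the same two contacts are again the thing to inspect, now alongside the energy relative to the starting complex. The optimised path shows that at 77% of the stretch of the path in which the bonds change the electronic energy at B3LYP-D3(BJ)/def2-SVP in the gas phase is 11.8 kcal/mol below the complex of the two partners, with C2-C6 at 1.78 Å (bond order 0.81), N8-C9 at 1.95 Å (0.77).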